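Let me set out what the forecaster could see, and what not. It saw the two drawn molecules, the product, the list of bonds that change, the level and the medium. It saw no energy, no length, no bond order. I start from the same place.

The reaction is `C[N:1]=[C:8]=O.C[CH2:5][N:2]=O>>C[N:1]([C:8](=O)[CH2:5]C)[N:2]=O`. To fix the names, partner A is `C[CH2:5][N:2]=O`, which bears N2 and C5, and partner B is `C[N:1]=[C:8]=O`, which bears N1 and C8. I read the bonds off the drawing. C5-C8 forms. N2-N1 forms. C5-N2 breaks. The reacting atoms make a ring of four atoms at the transition state. The ethyl carbon moves from the nitroso nitrogen to the isocyanate carbon, and the two nitrogens join.

Now the forecast, step by step. The forecaster reasoned that a single bond to a saturated carbon has to be cut with no leaving group to help and no proton moving. It thought the four-membered arrangement would align the lone pair on the nitroso nitrogen poorly with the pi system of the isocyanate. The forecaster judged that the methyl group on C5 would do only a mild service to whatever character develops at that carbon. It reasoned that the conjugation of the new nitrogen-nitrogen bond with the new amide belongs to the product side, and that the saddle point would feel it only in part. From all this the forecaster expected a costly climb from the complex of the two molecules.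

On the geometry the forecaster reasoned that the old bond must be opened considerably before the new contacts could reach bonding range. It expected the carbon-carbon contact to be still long, since it thought bond making at a cumulene carbon would be slow to set in. The forecaster pictured the nitrogen-nitrogen contact as stretched beyond its length in the product. Its guess for the position of the saddle point was central.

That is the forecast. I go on to the optimised saddle point, bond by bond. I take the carbon-carbon contact to begin with, and the structure has a C5-C8 distance of 2.17 Å at the transition state. The forecast of 2.15 Å for C5-C8 was 0.02 Å too short, which counts as a hit. For scale, the same pair ends at a C5-C8 distance of 1.51 Å at the product end of the path.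

Next the two nitrogens. Here I find an N2-N1 distance of 1.88 Å at the transition state. On this contact, the forecast of 1.90 Å for N2-N1 was 0.02 Å too long, which counts as a hit. The path then closes it to an N2-N1 distance of 1.35 Å at the product end of the path.

The bond that breaks comes third. It starts from a C5-N2 distance of 1.48 Å at the reactant end of the path and stands at a C5-N2 distance of 2.13 Å at the transition state.

How far has each bond come? I need a convention for that: the bond orders are of Wiberg's kind, in the IAO basis and the charges are IAO charges, at B3LYP-D3(BJ)/def2-SVP. Then C5-C8 stands at 34% of its change in bond order at the transition state, and N2-N1 stands at 38% of its change in bond order. For the breaking bond, C5-N2 stands at 60% of its change in bond order. Over all of them, the three forming and breaking bonds have made 44% of their change in bond order on average. Where does that put the saddle point on the path? The blind forecast that the transition state would be central holds: this is a central transition state.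

I also want the manner of the change. Along the path the bonds change in one stage, and along the path C5-C8 and N2-N1 change together.

Now the energies. A convention again, once: barriers are counted from the complex of the two partners; unless something else is named they are given in electronic energy, in the gas phase, at ωB97M-V/def2-TZVP//B3LYP-D3(BJ)/def2-SVP. What does it cost to bend each molecule into its shape at the saddle point? The 36.8 kcal/mol of electronic energy to distort partner A, the 23.7 kcal/mol of electronic energy to distort partner B and the electronic interaction energy of -10.9 kcal/mol between them add up to the barrier of 49.6 kcal/mol in electronic energy above the separated molecules at B3LYP-D3(BJ)/def2-SVP in the gas phase. Between the two, the electronic distortion energy of partner A at B3LYP-D3(BJ)/def2-SVP in the gas phase, 36.8 kcal/mol, is larger than that of partner B, 23.7 kcal/mol.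

The end of the path is next. Product against complex, the calculation gives a -17.7 kcal/mol reaction energy in electronic energy between the minima at the two ends of the path at ωB97M-V/def2-TZVP//B3LYP-D3(BJ)/def2-SVP in the gas phase.

The height remains. From the complex I arrive at a barrier in electronic energy above the complex of the two partners at ωB97M-V/def2-TZVP//B3LYP-D3(BJ)/def2-SVP in the gas phase that comes to 66.0 kcal/mol. As for the height, the blind forecast of 48.0 kcal/mol for the barrier in electronic energy above the complex of the two partners at ωB97M-V/def2-TZVP//B3LYP-D3(BJ)/def2-SVP in the gas phase was 18.0 kcal/mol too low.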